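What is "the barrier" of the step `O=[C:6]1[CH2:4][C@@H:2](c2ccccc2F)[CH2:8]1>>O=[C:6]=[CH2:4].Fc1ccccc1[CH:2]=[CH2:8]`, given that one saddle point can be quoted as several different numbers?

C6 bears the ketone oxygen, and its two ring neighbours, C4 and C8, are methylene groups. C2 stands between those two methylene groups and carries a hydrogen and a phenyl ring with fluorine in the ortho position. The reactant therefore holds a four-membered ring. On the right of the arrow, C4 and C6 stay with the oxygen in one fragment, while C2 and C8 stay with the aryl group in the other. As drawn, from left to right, this step is a [2+2] cycloreversion of a cyclobutanone to a ketene and an alkene. Setting the two sides against each other, C4-C2 breaks, C8-C6 breaks, C4-C6 rises to a double bond and C2-C8 rises to a double bond.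

How high is the saddle point above the reactant? How far does that height move from one kind of energy to the next, and how far from one level of theory to another?

Unless something else is named, an energy here is an electronic energy at ωB97M-V/def2-TZVP on geometries from B3LYP-D3(BJ)/def2-SVP in the gas phase, and a barrier is counted from the reactant at its lowest located minimum. The answer starts with the bare quantity, a barrier of 49.2 kcal/mol in electronic energy above the reactant at its lowest located minimum at ωB97M-V/def2-TZVP//B3LYP-D3(BJ)/def2-SVP in the gas phase. The vibrations at the zero point enter next, giving a barrier of 47.2 kcal/mol in electronic energy with zero-point energy above the reactant at its lowest located minimum at ωB97M-V/def2-TZVP//B3LYP-D3(BJ)/def2-SVP in the gas phase.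

The enthalpy of activation is the difference in enthalpy between the saddle point and the reactant, each taken as electronic energy plus zero-point and thermal corrections. For this step the calculation arrives at a barrier of 47.4 kcal/mol in enthalpy above the reactant at its lowest located minimum at ωB97M-V/def2-TZVP//B3LYP-D3(BJ)/def2-SVP in the gas phase.

Free energy is the next kind, and the harmonic treatment gives a barrier of 47.6 kcal/mol in free energy (harmonic, 1 atm) above the reactant at its lowest located minimum at ωB97M-V/def2-TZVP//B3LYP-D3(BJ)/def2-SVP in the gas phase. Low modes receive their own treatment in a barrier of 47.2 kcal/mol in free energy (low modes after Grimme, 1 atm) above the reactant at its lowest located minimum at ωB97M-V/def2-TZVP//B3LYP-D3(BJ)/def2-SVP in the gas phase. The standard state is the last choice of this kind. The harmonic treatment then has a barrier of 47.6 kcal/mol in free energy (harmonic, 1 M) above the reactant at its lowest located minimum at ωB97M-V/def2-TZVP//B3LYP-D3(BJ)/def2-SVP in the gas phase. The low-mode treatment has a barrier of 47.2 kcal/mol in free energy (low modes after Grimme, 1 M) above the reactant at its lowest located minimum at ωB97M-V/def2-TZVP//B3LYP-D3(BJ)/def2-SVP in the gas phase.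

What happens when the structures stay in place and the method for the energy is exchanged? With the saddle point and the minima on both sides kept as optimised at B3LYP-D3(BJ)/def2-SVP, the barrier in electronic energy above the reactant at its lowest located minimum in the gas phase comes to 40.7 kcal/mol at B3LYP-D3(BJ)/def2-SVP, 47.0 kcal/mol at M06-2X/6-311+G(d,p), 43.8 kcal/mol at PBE0-D3(BJ)/def2-TZVP, 48.4 kcal/mol at ωB97X-D/def2-TZVP and 49.2 kcal/mol at ωB97M-V/def2-TZVP. Each of these levels can also be set beside the one that supplied the geometries. Set against B3LYP-D3(BJ)/def2-SVP, PBE0-D3(BJ)/def2-TZVP//B3LYP-D3(BJ)/def2-SVP raises the barrier, counted from the reactant at its lowest located minimum, by 3.1 kcal/mol, both in electronic energy in the gas phase. In the same way, set against B3LYP-D3(BJ)/def2-SVP, M06-2X/6-311+G(d,p)//B3LYP-D3(BJ)/def2-SVP raises the barrier, counted from the reactant at its lowest located minimum, by 6.4 kcal/mol, both in electronic energy in the gas phase. Likewise, set against B3LYP-D3(BJ)/def2-SVP, ωB97X-D/def2-TZVP//B3LYP-D3(BJ)/def2-SVP raises the barrier, counted from the reactant at its lowest located minimum, by 7.7 kcal/mol, both in electronic energy in the gas phase.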